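Two bonds have to be made in `Cl/[CH:6]=[CH:2]/[CH:9]=[CH2:4].Fc1cc(F)cc(C[CH:8]=[O:5])c1>>Fc1cc(F)cc(C[C@H:8]2[C@@H:6](Cl)[CH:2]=[CH:9][CH2:4][O:5]2)c1`: C6-C8 and C4-O5 form. C8-O5 drops to a single bond, C6-C2 drops to a single bond and C9-C4 drops to a single bond, while C2-C9 gains double-bond character. The chlorine stands on C6 and the difluorobenzyl group on C8, and in the product C8, C6, C2, C9, C4 and O5 make up a six-membered ring.

The same two molecules, `C=C/C=C/Cl` and `O=CCc1cc(F)cc(F)c1`, can also meet the other way round. In `Cl/[CH:6]=[CH:2]/[CH:9]=[CH2:4].Fc1cc(F)cc(C[CH:8]=[O:5])c1>>Fc1cc(F)cc(C[C@H:8]2[CH2:4][CH:9]=[CH:2][C@@H:6](Cl)[O:5]2)c1`, C4-C8 and C6-O5 form instead. The chlorine now stands on the carbon bonded to O5, and C8 is bonded to C4 and O5. The pairing with C6-C8 goes by the name ortho, the pairing with C4-C8 by the name meta. Each pairing comes in two forms, endo and exo, with the same bonds. Ortho gives `Fc1cc(F)cc(C[C@@H:8]2[O:5][CH2:4][CH:9]=[CH:2][C@@H:6]2Cl)c1` on the endo path and `Fc1cc(F)cc(C[C@@H:8]2[O:5][CH2:4][CH:9]=[CH:2][C@H:6]2Cl)c1` on the exo path; meta gives `Fc1cc(F)cc(C[C@H:8]2[CH2:4][CH:9]=[CH:2][C@@H:6](Cl)[O:5]2)c1` on the endo path and `Fc1cc(F)cc(C[C@H:8]2[CH2:4][CH:9]=[CH:2][C@H:6](Cl)[O:5]2)c1` on the exo path. The two products of a pairing differ in the drawn configuration at C6. Four paths start from the same two molecules, and several questions stay open. How far have the new bonds come at each transition state? How high is each barrier? Do the paths separate in energy at all?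

At each of the four transition states the reacting atoms form a ring of six atoms. Two measures describe each one: the distances between the atoms that are to bond, and the bond orders. The bond orders are of Wiberg's kind, in the IAO basis, at B3LYP-D3(BJ)/def2-SVP. Take the ortho pairing, with C6-C8 and C4-O5 forming. The endo structure has lengths of 2.08 Å for C6-C8 and 1.99 Å for C4-O5 at the transition state of the endo ortho path, and the two forming bonds have made 42% of their change in bond order on average. The exo structure shows lengths of 2.09 Å for C6-C8 and 1.99 Å for C4-O5 at the transition state of the exo ortho path, and the two forming bonds have made 42% of their change in bond order on average. In the meta pairing the atoms to watch are C4, C8, C6 and O5. The endo structure has lengths of 1.93 Å for C4-C8 and 2.16 Å for C6-O5 at the transition state of the endo meta path, and the two forming bonds have made 39% of their change in bond order on average. The exo structure shows lengths of 2.00 Å for C4-C8 and 2.08 Å for C6-O5 at the transition state of the exo meta path, and the two forming bonds have made 40% of their change in bond order on average.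

The energies come next. Energies are given in electronic energy at ωB97M-V/def2-TZVP//B3LYP-D3(BJ)/def2-SVP in the gas phase and a barrier is counted from the separated molecules, unless something else is named. The calculation gives the ortho pairing a barrier on the endo ortho path of 22.9 kcal/mol in electronic energy above the separated molecules at ωB97M-V/def2-TZVP//B3LYP-D3(BJ)/def2-SVP in the gas phase. Its exo form comes to a barrier on the exo ortho path of 23.6 kcal/mol in electronic energy above the separated molecules at ωB97M-V/def2-TZVP//B3LYP-D3(BJ)/def2-SVP in the gas phase. Computed for the meta pairing is a barrier on the endo meta path of 21.7 kcal/mol in electronic energy above the separated molecules at ωB97M-V/def2-TZVP//B3LYP-D3(BJ)/def2-SVP in the gas phase. Its exo form comes to a barrier on the exo meta path of 22.7 kcal/mol in electronic energy above the separated molecules at ωB97M-V/def2-TZVP//B3LYP-D3(BJ)/def2-SVP in the gas phase.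

Do the two meta paths separate? Set side by side, the barrier in electronic energy above the separated molecules at ωB97M-V/def2-TZVP//B3LYP-D3(BJ)/def2-SVP in the gas phase of the exo meta path and that of the endo meta path lie 1.0 kcal/mol apart, which counts as about the same, and the endo meta path and the exo meta path lie too close to name a winner. Across the pairings, going from the endo meta path to the endo ortho path raises the barrier in electronic energy above the separated molecules at ωB97M-V/def2-TZVP//B3LYP-D3(BJ)/def2-SVP in the gas phase by 1.2 kcal/mol, from 21.7 kcal/mol to 22.9 kcal/mol. Beside that, the barrier in electronic energy above the separated molecules at ωB97M-V/def2-TZVP//B3LYP-D3(BJ)/def2-SVP in the gas phase on the exo meta path, 22.7 kcal/mol, and that on the endo ortho path, 22.9 kcal/mol, are about the same. Within the ortho pairing, the barrier in electronic energy above the separated molecules at ωB97M-V/def2-TZVP//B3LYP-D3(BJ)/def2-SVP in the gas phase on the endo ortho path, 22.9 kcal/mol, and that on the exo ortho path, 23.6 kcal/mol, are about the same. The four members span a range of 1.9 kcal/mol between the lowest and the highest value of the barrier in electronic energy above the separated molecules at ωB97M-V/def2-TZVP//B3LYP-D3(BJ)/def2-SVP in the gas phase in the series.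

What distinguishes the four saddle points? How evenly do the two new bonds develop at each? In rising order of the synchronicity at the transition state: the endo meta path, 0.65; the exo meta path, 0.75; the endo ortho path, 0.91, and the exo ortho path, 0.92, about the same. On the two meta paths the next question is which new bond has come further. At the transition state of the endo meta path, C6-O5 is less advanced than C4-C8, and at the transition state of the exo meta path, C6-O5 is less advanced than C4-C8. And where on the path does each saddle point lie? The transition state of the endo meta path is early, and the transition state of the exo meta path is early. The transition state of the endo ortho path is central, and the transition state of the exo ortho path is central.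

How do the four products compare? In rising order of the reaction energy in electronic energy between the separate, relaxed molecules of the two sides at ωB97M-V/def2-TZVP//B3LYP-D3(BJ)/def2-SVP in the gas phase: the exo meta path, -34.2 kcal/mol; the endo meta path, -32.0 kcal/mol; the exo ortho path, -30.9 kcal/mol; the endo ortho path, -29.8 kcal/mol. A second series of computed barriers stands beside the first. The ortho pairing has a barrier on the endo ortho path of 15.8 kcal/mol in electronic energy above the separated molecules at B3LYP-D3(BJ)/def2-SVP in the gas phase. Its exo form comes to a barrier on the exo ortho path of 16.8 kcal/mol in electronic energy above the separated molecules at B3LYP-D3(BJ)/def2-SVP in the gas phase. The meta pairing has a barrier on the endo meta path of 15.2 kcal/mol in electronic energy above the separated molecules at B3LYP-D3(BJ)/def2-SVP in the gas phase. Its exo form comes to a barrier on the exo meta path of 16.9 kcal/mol in electronic energy above the separated molecules at B3LYP-D3(BJ)/def2-SVP in the gas phase.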